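In `C=[C:7]1[O:8][C:5](=O)[CH:9]1C>>C=[C:7]=[CH:9]C.O=[C:5]=[O:8]` the bonds to be broken are C9-C5 and C7-O8. The steps classed with this one are steps that start from one molecule, taken from two public data sets and computed anew; they share one pattern of bonds with it: a carbon-carbon bond breaks, a carbon-oxygen bond breaks, a carbon-carbon single bond becomes a double bond and a carbon-oxygen single bond becomes a double bond. Of a structure only the changing bonds, and which of them have an atom in common, decide on membership; 9 non-hydrogen atoms is the largest member's size. The reactant is a four-membered lactone with a ring of C5, O8, C7 and C9. C5 is the carbonyl carbon of the lactone: it carries an exocyclic oxygen by a double bond and has single bonds to the ring oxygen O8 and to C9. O8 has C5 and C7 as its two neighbours. C7 carries an exocyclic methylene group by a double bond and has single bonds to O8 and C9. C9 is a ring carbon that bears a methyl group and one hydrogen besides its bonds to C5 and C7. All three species are drawn without formal charges. With C9-C5 and C7-O8 gone, the ring is lost and the one molecule gives two. C9-C7 rises to a double bond, and C7, with double bonds to two carbons, is the central carbon of an allene, buta-1,2-diene, whose end carbon C9 bears the methyl group. C5-O8 rises to a double bond, and C5, with double bonds to two oxygens, is the carbon of carbon dioxide. At the saddle point the reacting atoms C5, O8, C7 and C9 form a ring of four atoms. The geometries come from B3LYP-D3(BJ)/def2-SVP; the barriers, electronic energies in the gas phase, count from the minimum at the reactant end of the path. At B3LYP-D3(BJ)/def2-SVP this step's barrier is 48.0 kcal/mol, at ωB97M-V/def2-TZVP 51.4 kcal/mol: a move by +3.4 kcal/mol. Eight of ten of the 99 steps of its class computed alike show a move between +1.7 kcal/mol and +5.4 kcal/mol, with a median of +3.8 kcal/mol: this step lies inside that span. For a next step computed alike expect the barrier at ωB97M-V/def2-TZVP within 2.1 kcal/mol of its barrier at B3LYP-D3(BJ)/def2-SVP plus the class's median: it held in eight of ten or more of these steps. On this step itself the barrier at B3LYP-D3(BJ)/def2-SVP lies 3.4 kcal/mol from the one at ωB97M-V/def2-TZVP; the median added brings it to 51.8 kcal/mol, 0.4 kcal/mol away: within the allowance. This step is one of the 99 steps counted.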